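Which bonds have to be made, and which have to change, between the labelled atoms of this reaction? Read them off the drawing: `O=C(C(F)(F)F)[C:6]#[N+:7][S-:2].C1C[C:9](=[O:8])CCO1>>O=C(C(F)(F)F)[C:6]1=[N:7][S:2][O:8][C:9]12CCOCC2`. As drawn, from left to right, this step is a 1,3-dipolar cycloaddition of a nitrile sulfide to a carbonyl group. This way round is one of two ways in which these two partners could add; calculation alone does not settle which way such partners take in an experiment.

Two new bonds have to be made, C6-C9 and S2-O8, and you can find both ends of each in the drawing. What is the left-hand partner? It is an open chain of C6, N7 and S2, with a triple bond between C6 and N7 and with S2 at the end, bonded to N7 alone. N7 bears a formal plus charge and S2 a formal minus charge. C6 carries a trifluoroacetyl group: a carbonyl carbon bonded to a trifluoromethyl group.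

And the right-hand partner? It is a ketone in a six-membered ring of five carbons and one ether oxygen. C9 is the carbonyl carbon and O8 its oxygen. Each way round the ring, two methylene groups separate C9 from the ring oxygen.

Where do the new bonds land? C6 meets C9, and S2 at the far end of the chain meets O8. C9-O8 drops to a single bond. C6-N7, drawn triple on the left, is drawn double on the right. What is new in the product? A five-membered ring of C6, N7, S2, O8 and C9, free of formal charges, with C9 as a spiro centre shared with the six-membered ring.

In the steps of this class two molecules meet at the saddle point; either barrier is a height above the separated molecules; energies, harmonic frequencies and geometries are from B3LYP-D3(BJ)/def2-SVP, each gas ideal, 1 atm, 298.15 K. From electronic to Gibbs free energy a barrier adds three changes: zero-point energy, thermal enthalpy, and entropy times minus the temperature. For this step the calculation gives 13.5 kcal/mol in electronic energy and 28.5 kcal/mol in free energy: its correction is +15.0 kcal/mol. By itself the entropy term is +14.7 kcal/mol: two molecules that moved freely are one unit at the saddle point, and that motion is now vibration. Four in five of 52 counted steps of the class show a correction from +12.3 kcal/mol to +15.1 kcal/mol, median +13.8 kcal/mol; this step's correction lies inside that range. To estimate a further step of this class, add 13.8 kcal/mol to its electronic barrier and expect to be within 1.5 kcal/mol, as for at least four in five counted steps. 13.5 kcal/mol plus 13.8 kcal/mol makes 27.3 kcal/mol; computed: 28.5 kcal/mol; the gap, 1.2 kcal/mol, lies inside the margin.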